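`o1[cH:9][cH:6][cH:5][cH:3]1.C[C:1](C#N)=[CH2:8]`

Every member starts from `[cH:5]1[cH:6][cH:9]o[cH:3]1`, and in every member the two furan carbons bonded to the ring oxygen, C3 and C9, are the ones that react. The other partner is an alkene with two different ends: C8 is an unsubstituted methylene end, and C1 carries a methyl group and one further group. That further group is what varies, and it sits directly on a reacting atom. For the cyano member the reaction is `o1[cH:9][cH:6][cH:5][cH:3]1.C[C:1](C#N)=[CH2:8]>>C[C@:1]1(C#N)[C@@H:3]2O[C@@H:9]([CH:6]=[CH:5]2)[CH2:8]1`.

Which bonds change? Two bonds form, C9-C8 and C3-C1, and the reacting atoms form a ring of six atoms at the transition state. C8-C1 drops to a single bond. In the furan ring, C9-C6 and C5-C3 drop to single bonds, and C6-C5 rises to a double bond. The oxygen stays bonded to C3 and C9, so it ends up as a bridge in the product.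

How do the groups differ as drawn? They sort by the atom bonded to C1. In the cyano, acetyl and formyl members that atom is carbon. In the cyano group it carries a triple bond to nitrogen, and in the other two it is a carbonyl carbon, bearing a methyl in acetyl and a hydrogen in formyl. In the methylsulfonyl member, `[CH2:8]=[C:1](C)S(C)(=O)=O`, the atom on C1 is sulfur, with two oxygens and a methyl. In the nitro member, `C=C(C)[N+](=O)[O-]`, it is nitrogen, with a formal positive charge and two oxygens, one of them formally negative.

What order of barriers would the structures suggest? The forecaster reasoned that the barrier would depend mainly on how strongly the group on C1 pulls electron density out of the alkene. The forecaster expected that the nitro member would have the lowest barrier because it judged that group the strongest acceptor and a compact one. The forecaster reasoned that the formyl member would come next because a small group could lie coplanar with the alkene beside the methyl. The acetyl member should stand above formyl because the forecaster thought its extra methyl would twist the carbonyl partly out of conjugation. The cyano member should come next because the forecaster judged it a weaker acceptor than a carbonyl. The methylsulfonyl member should have the highest barrier because the forecaster thought that group a poor planar acceptor and the largest substituent of the five.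

For the energies, the level is ωB97M-V/def2-TZVP//B3LYP-D3(BJ)/def2-SVP in the gas phase and the energies are given in electronic energy, unless something else is named; a barrier is counted from the separated molecules. The blind forecast that the barriers would rise in the order the nitro member, the formyl member, the acetyl member, the cyano member and the methylsulfonyl member does not hold: in rising order of the barrier in electronic energy above the separated molecules at ωB97M-V/def2-TZVP//B3LYP-D3(BJ)/def2-SVP in the gas phase: the methylsulfonyl member, 17.2 kcal/mol, and the nitro member, 18.0 kcal/mol, about the same; the acetyl member, 21.0 kcal/mol, and the cyano member, 21.1 kcal/mol, and the formyl member, 21.6 kcal/mol, about the same. The calculation finds a range of 4.4 kcal/mol between the lowest and the highest value of the barrier in electronic energy above the separated molecules at ωB97M-V/def2-TZVP//B3LYP-D3(BJ)/def2-SVP in the gas phase in the series.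

Which other quantity changes along with the barrier? Start with the energy of the whole reaction. Across the five members, in rising order of the reaction energy in electronic energy between the separate, relaxed molecules of the two sides at ωB97M-V/def2-TZVP//B3LYP-D3(BJ)/def2-SVP in the gas phase: the nitro member, -16.1 kcal/mol; the methylsulfonyl member, -14.1 kcal/mol, and the cyano member, -13.2 kcal/mol, about the same; the acetyl member, -10.9 kcal/mol; the formyl member, -9.4 kcal/mol. Does the reaction energy go along with the barrier here?

Among the five members, in every pair that differs in both, the lower barrier in electronic energy above the separated molecules at ωB97M-V/def2-TZVP//B3LYP-D3(BJ)/def2-SVP in the gas phase goes with the lower reaction energy between the separate, relaxed molecules of the two sides; in one further pair the barrier differs though the reaction energy does not.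

Next come the transition states themselves. Here by bond order is meant the Wiberg bond order in the IAO basis, by charge the IAO charge, at B3LYP-D3(BJ)/def2-SVP. In rising order of the length of C3-C1 at the transition state: the methylsulfonyl member, 2.20 Å; the cyano member, 2.33 Å; the nitro member, 2.46 Å; the acetyl member, 2.54 Å; the formyl member, 2.63 Å. Does the C3-C1 distance go along with the barrier here?

Among the five members, in five of the six pairs that differ in both, the lower barrier in electronic energy above the separated molecules at ωB97M-V/def2-TZVP//B3LYP-D3(BJ)/def2-SVP in the gas phase goes with the shorter C3-C1 distance at the transition state, in the other one with the longer.

The other new bond, C9-C8, stands at a distance of its own in each member. C3-C1 at the transition state of the formyl member, 2.63 Å, is longer than C9-C8, 1.85 Å, and at the transition state of the formyl member, C9-C8 is further along than C3-C1. C9-C8 at the transition state of the acetyl member, 1.87 Å, is shorter than C3-C1, 2.54 Å, and C9-C8 is further along than C3-C1 at the transition state of the acetyl member. C9-C8 at the transition state of the nitro member, 1.89 Å, is shorter than C3-C1, 2.46 Å, and at the transition state of the nitro member, C3-C1 is less advanced than C9-C8. The methylsulfonyl member has C9-C8 at 2.04 Å and C3-C1 at 2.20 Å at the transition state of the methylsulfonyl member, and the cyano member has C9-C8 at 1.96 Å and C3-C1 at 2.33 Å at the transition state of the cyano member. Along the reaction path, the transition state is central in all five members.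

Now the charges on the two alkene carbons. In rising order of the charge on C8 at the transition state: the methylsulfonyl member, -0.29 e; the cyano member, -0.26 e, and the nitro member, -0.26 e, and the acetyl member, -0.24 e, and the formyl member, -0.24 e, about the same. In rising order of the charge on C1 at the transition state: the methylsulfonyl member, -0.25 e; the acetyl member, -0.08 e, and the formyl member, -0.08 e, and the cyano member, -0.07 e, about the same; the nitro member, 0.00 e. Does the charge on C1 go along with the barrier here?

Among the five members, in three of the six pairs that differ in both, the lower barrier in electronic energy above the separated molecules at ωB97M-V/def2-TZVP//B3LYP-D3(BJ)/def2-SVP in the gas phase goes with the more negative charge on C1 at the transition state, in the other three with the more positive: the two do not go one way together.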